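The question is this: for the step `C[C:1]1(C)[C:6](=O)[O:8][C@H:5]1C1CCC1>>C[C:1](C)=[CH:5]C1CCC1.O=[C:6]=[O:8]`, which bonds change, how far have they come at the transition state, and how high is the barrier?

What the forecaster could see were the structures, the bonds that change, the level and the medium; what it could not see was any number of the calculation. The structures can be read as follows. The lactone `C[C:1]1(C)[C:6](=O)[O:8][C@H:5]1C1CCC1` has a four-membered ring. Its ring atoms run C1, C6, O8, C5 and back to C1. C1 bears two methyl groups, C5 bears a hydrogen and a cyclobutyl group, and C6 bears the carbonyl oxygen. On the right stand the alkene `C[C:1](C)=[CH:5]C1CCC1` and carbon dioxide `O=[C:6]=[O:8]`. C1-C6 and C5-O8 break. C1-C5 rises to a double bond, and O8-C6 gains double-bond character. The step drawn here, read from left to right, is a loss of carbon dioxide from a beta-lactone ([2+2] cycloreversion to an alkene).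

The forecaster reasoned that the carbon-oxygen bond should stretch the most at the transition state. It reasoned that breaking C5-O8 would place partial positive charge on C5 and that the cyclobutyl group would make this tolerable. The forecaster reasoned that breaking C1-C6 would leave carbanion-like character on C1 and that the two methyl groups would give no help there. The forecaster expected C1-C6 to lengthen less than C5-O8. It judged that averaging the two cleavages should place the transition state midway between reactant and products. The forecaster argued that the barrier should come from partly breaking two bonds before much of the new double-bond character forms, and that the substituents should trim that cost.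

The answer now turns to the calculation, and geometry comes first. Start with the carbon-carbon bond that breaks, where the calculation has C1-C6 at 1.54 Å at the reactant end of the path and C1-C6 at 1.78 Å at the transition state. The forecast of 1.75 Å for C1-C6 was 0.03 Å too short, which counts as a hit. For the ring's carbon-oxygen bond, the optimised structures have C5-O8 at 1.47 Å at the reactant end of the path and C5-O8 at 2.16 Å at the transition state. The forecast of 2.05 Å for C5-O8 was 0.11 Å too short, which counts as a hit.

Lengths alone leave open how much bonding remains. By bond order is meant the Wiberg bond order in the IAO basis, by charge the IAO charge, at B3LYP-D3(BJ)/def2-SVP. The two breaking bonds carry a bond order of 0.55 for C1-C6 at the transition state and a bond order of 0.19 for C5-O8. On the side of the new double bonds stand a bond order of 1.22 for C1-C5 and a bond order of 1.48 for O8-C6. Along the path the bonds change in one stage, and along the path C1-C6 lags behind C5-O8. In terms of progress, C1-C6 has covered 39% of the way to its product bond order at the transition state, and C5-O8 has covered 79% of the way to its product bond order. The two breaking bonds have made 59% of their change in bond order on average, and the computed path has a synchronicity of 0.67 at the transition state. The blind forecast that the transition state would be central holds: this is a central transition state.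

Energy remains to be answered. What follows is electronic energy at B3LYP-D3(BJ)/def2-TZVP on geometries from B3LYP-D3(BJ)/def2-SVP in the gas phase wherever nothing else is named, with each barrier counted from the reactant at its lowest located minimum. The overall step comes with a reaction energy of -13.9 kcal/mol in electronic energy between the separate, relaxed molecules of the two sides at B3LYP-D3(BJ)/def2-TZVP//B3LYP-D3(BJ)/def2-SVP in the gas phase. The way to the products passes over a barrier in electronic energy above the reactant at its lowest located minimum at B3LYP-D3(BJ)/def2-TZVP//B3LYP-D3(BJ)/def2-SVP in the gas phase that comes to 32.7 kcal/mol. The blind forecast of 37.0 kcal/mol for the barrier in electronic energy above the reactant at its lowest located minimum at B3LYP-D3(BJ)/def2-TZVP//B3LYP-D3(BJ)/def2-SVP in the gas phase was 4.3 kcal/mol too high. With the geometries unchanged, a better level, ωB97M-V/def2-TZVP, gives this step a barrier of 40.4 kcal/mol and a reaction energy of -6.9 kcal/mol.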